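A: In `CO[C:4](=[O:5])[CH-:9][N+:3]#[C:8]c1ccncc1>>CO[c:4]1[o:5][c:8](-c2ccncc2)[n:3][cH:9]1` the bond to make is C8-O5, and no bond has to break.

B: Read the left side for me. Where do those two atoms sit?

A: O5 is the carbonyl oxygen of the ester group, and it sits on C4. C8 carries the pyridine ring and is bound to N3. N3 bears the formal plus charge and is bound to C9. C9 bears the formal minus charge and one hydrogen, and it is bound to C4. The chain therefore runs O5, C4, C9, N3, C8.

B: So C8-O5 joins the two ends of that chain. What does the right side hold?

A: A ring of five atoms, one of them oxygen and one nitrogen, with no formal charges left. The two sides hold the same atoms, so this is one molecule closing on itself. The methoxy group stays on C4, the pyridine ring stays on C8 and the hydrogen stays on C9. The step drawn here, read from left to right, is a ring closure of a C-acyl nitrile ylide to an oxazole.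

B: The drawing on the left also has C4-O5 as a double bond, C8-N3 as a triple bond and C9-C4 as a single bond. Let us go along the path with numbers.

A: For the numbers, here the level is B3LYP-D3(BJ)/def2-SVP in the gas phase, energies are told in electronic energy and a barrier is measured from the minimum at the reactant end of the path, save where something else is named. The bond orders are of Wiberg's kind, in the IAO basis and the charges are IAO charges.

B: Then take C8 and O5. Where do they stand at the opening of the stretch in which the bonds change?

A: At 1% of the stretch of the path in which the bonds change, the electronic energy at B3LYP-D3(BJ)/def2-SVP in the gas phase is 4.4 kcal/mol above the minimum at the reactant end of the path, with C8-O5 at 2.58 Å (bond order 0.09).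

B: Where does the transition state lie?

A: The transition state lies at 34% of the stretch of the path in which the bonds change.

B: How far has the bond change come there?

A: Judged by how far the bond change has come at the transition state, 18% (under 40% early, over 60% late), the transition state is early; the per cent of the stretch says where it lies on the way, which is another measure.

B: How high is the barrier?

A: The calculation gives a barrier that comes to 5.8 kcal/mol above the minimum at the reactant end of the path, in electronic energy at B3LYP-D3(BJ)/def2-SVP in the gas phase. Beside it stands a barrier that comes to 5.4 kcal/mol above the minimum at the reactant end of the path, in electronic energy at ωB97M-V/def2-TZVP//B3LYP-D3(BJ)/def2-SVP in the gas phase. The path runs in one stage.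

B: Past the transition state, what length and bond order does C8-O5 show?

A: At 52% of the stretch of the path in which the bonds change, the electronic energy at B3LYP-D3(BJ)/def2-SVP in the gas phase is 4.7 kcal/mol above the minimum at the reactant end of the path, with C8-O5 at 2.06 Å (bond order 0.37). The path goes on beyond the point at 52% of that stretch: the energy there is still 28.5 kcal/mol above the minimum at the product end of the path. The step has a reaction energy that comes to -23.8 kcal/mol between the minima at the two ends of the path, in electronic energy at B3LYP-D3(BJ)/def2-SVP in the gas phase.

B: Where on the stretch does C8-O5 reach half of its change?

A: C8-O5 reaches half of its change at 64% of the stretch of the path in which the bonds change.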